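Note to self: redo this one from the drawing. The forecaster saw the two structures and the bonds that change, but it saw no energy and no length.

The step as drawn: `c1cc(ccc1)-c1ccc(-c2[cH:5][c:1]([O:7][CH2:4][CH:6]=[CH2:3])c3c(c2)c(C(=O)O)cc(n3)C(=O)O)cc1>>[CH:6](=[CH2:4])[CH2:3][C@H:5]1C(=Cc2c(nc(cc2C(=O)O)C(=O)O)[C:1]1=[O:7])c1ccc(-c2ccccc2)cc1`.

This is the Claisen rearrangement of an allyl aryl ether.

Reading the reactant: the core is a fused pair of rings, and each ring has six atoms. The ring with the nitrogen carries two carboxylic acid groups. In the other ring, C1 bears O7, and O7 is joined to the allyl carbon C4. C3 is the terminal alkene carbon. A biaryl group sits on the ring carbon next to C5. In the product, C5 carries a hydrogen and the allyl group, and C1 is a carbonyl carbon. C3-C5 forms and C4-O7 breaks. O7-C1 becomes double, C6-C4 becomes a double bond, and C3-C6 turns into a single bond.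

The forecaster reasoned that the carbocycle would give up its aromatic character in the product. It argued that the fused ring should lose less of that stabilisation than a lone benzene ring, and that this should lower the barrier. It judged that the ring nitrogen and the two carboxylic acid groups would have a minor effect. It assumed that the opposing effects of the biaryl group would cancel. It expected both partial bonds at the transition state to be long. It argued that C3-C5 should be the longer of the two, because bond breaking should outpace bond formation here and partial bonds between carbons should be inherently longer than those to oxygen.

Now the energy.

The zero is the path's first minimum, in gas-phase electronic energy.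

The source of geometries and energies is OrbMol v2, which is a neural network potential.

The calculation yields a barrier of 33.8 kcal/mol. The blind forecast of 34.0 kcal/mol for the barrier lies 0.2 kcal/mol over the calculated value. The step as a whole carries a 1.9 kcal/mol reaction energy, from the first minimum to the last. One initial conformer lies behind the barrier.

On to the saddle point itself. GFN2-xTB provided the Wiberg bond orders. Around C1, the structure has a C1-C5 bond order of 1.26 in the transition state and an O7-C1 bond order of 1.44. In the allyl part, it shows a C6-C4 bond order of 1.44 and a C3-C6 bond order of 1.49.

Then the bond that breaks. The reactant has a C4-O7 distance of 1.44 Å at the path's start. The saddle point has a C4-O7 bond order of 0.36 at the saddle point and C4-O7 measuring 2.00 Å in the transition state. The forecast of 2.12 Å for C4-O7 is 0.12 Å longer than the calculated value.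

Now the bond that forms. The product has C3-C5 measuring 1.56 Å in the path's last minimum. The saddle point has a C3-C5 bond order of 0.34 at the saddle point and C3-C5 measuring 2.18 Å at the transition state. The forecast of 2.30 Å for C3-C5 is 0.12 Å longer than the calculated value. The potential stands in for ωB97M-V in def2-TZVPD. A shift fitted to DFT on like steps lowered the energy of the saddle point by three tenths of a kcal/mol.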